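What has to change in `O=[C:8]([N:2]=[N+:1]=[N-:5])[c:3]1cccc(Cl)c1>>[N:5]#[N:1].O=[C:8]=[N:2][c:3]1cccc(Cl)c1`, and how high is the barrier for it?

Start with the bonds that have to be made and broken. C3-N2 forms, C3-C8 breaks and N2-N1 breaks. That makes one bond made and two bonds lost. Two further bonds change their order: C8-N2 rises to a double bond, and N1-N5 goes from the double bond as drawn to the triple bond of dinitrogen.

Now take the left side of the arrow slowly, one atom at a time. C8 is the carbonyl carbon. It carries the oxygen, the ring carbon C3 and N2, the near end of the azide chain. That chain runs N2, N1, N5, drawn with two double bonds, a formal plus charge on N1 and a formal minus charge on N5. C3 belongs to a six-membered ring of carbons, and the chlorine stands meta to C3. The ring keeps all its own bonds on both sides of the arrow, and so does the chlorine.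

Then the right side. N1 and N5 stand apart as dinitrogen, a neutral molecule, and the formal charges are gone. N2 had C8 and N1 as its neighbours on the left and has C8 and C3 on the right. C3 has exchanged C8 for N2 as its partner outside the ring. C8 now has two neighbours, the oxygen and N2, with a double bond to each, and that is the isocyanate group.

All of this belongs to one step, with one saddle point between the azide and the products. There is a single barrier to ask about, and its height is the next question.

Each number in a solvent rests on single points at the gas-phase geometries, in electronic energy at B3LYP-D3(BJ)/def2-SVP, and is set against the gas phase; the barrier is counted from the minimum at the reactant end of the path; up to 0.5 kcal/mol counts as about the same.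

The calculation gives the step a barrier of 41.0 kcal/mol in the gas phase.

In acetonitrile the conductor-like model lowers the barrier by 2.2 kcal/mol and SMD lowers it by 1.7 kcal/mol.

In toluene the conductor-like model lowers the barrier by 1.2 kcal/mol and SMD lowers it by 0.6 kcal/mol.

Of the two solvents in the conductor-like model, acetonitrile gives the lower barrier, by 1.0 kcal/mol.

The charges are IAO charges.

The labelled atoms are the three azide nitrogens N1, N2 and N5, the ring carbon C3 and the carbonyl carbon C8, and at them C3-N2 forms, C3-C8 and N2-N1 break, C8-N2 rises to a double bond and N1-N5 becomes the triple bond of dinitrogen.

Signs aside, the labelled atoms bear 0.39 e less charge at the transition state than at the reactant end of the path.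

In every 100 steps computed alike whose labelled atoms bear over 0.10 e less charge, signs aside, at the transition state, acetonitrile in the conductor-like model lowers the barrier in 31, raises it in 33 and leaves it about the same in 36: this step belongs to the 31 with the lower barrier; in SMD acetonitrile lowers this step's barrier. This step's gas-phase barrier is better taken from ωB97M-V/def2-TZVP, which on the same geometries gives 31.9 kcal/mol.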